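`C[Si](C)(C)[N:9]=[N+:7]=[N-:2].C[C:8](C#N)=[CH2:5]`

N9-C5 and N2-C8 are the bonds to ask about in `C[Si](C)(C)[N:9]=[N+:7]=[N-:2].C[C:8](C#N)=[CH2:5]>>C[Si](C)(C)[N:9]1[N:7]=[N:2][C@@:8](C)(C#N)[CH2:5]1`: are they made or broken, and which other bonds change?

The step drawn here, read from left to right, is a 1,3-dipolar cycloaddition of an azide to an alkene.

What are the two molecules on the left? `C[Si](C)(C)[N:9]=[N+:7]=[N-:2]` is trimethylsilyl azide: a chain of three nitrogens, N9, N7 and N2, with the trimethylsilyl group on N9, a formal positive charge on N7 and a formal negative charge on N2. `[CH2:5]=[C:8](C)C#N` is methacrylonitrile: a carbon-carbon double bond between C5, a methylene end, and C8, which carries a methyl group and a cyano group.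

Which bonds are new, and which are gone? Two bonds form: N9-C5, a new bond from the silicon-bearing end of the azide to the methylene carbon, and N2-C8, a new bond from the other end of the azide to C8. No pair of atoms bonded on the left stands apart on the right. N9-N7 drops to a single bond, and C5-C8 drops to a single bond.

What stands on the right? `C[C@:8]1(C#N)[CH2:5][N:9]([Si](C)(C)C)[N:7]=[N:2]1` is a five-membered ring of N9, N7, N2, C8 and C5, with no formal charge on any atom. C8 has four different partners, N2, C5, a methyl group and a cyano group, and the product is drawn as one enantiomer.

The energies are electronic, in the gas phase; one set of geometries, optimised at B3LYP-D3(BJ)/def2-SVP, serves both levels; a reaction energy is the difference between the separate, relaxed molecules of the two sides.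

The reaction energy of this step is -16.4 kcal/mol at B3LYP-D3(BJ)/def2-SVP, -20.2 kcal/mol at ωB97M-V/def2-TZVP: the reaction energy shifts by -3.8 kcal/mol.

Over 636 counted steps of this class, the median shift is -2.8 kcal/mol and eight of ten fall between -3.9 kcal/mol and -1.6 kcal/mol; among those counted, this step lies inside that span.

As to a further step of the class, the estimate of the reaction energy at ωB97M-V/def2-TZVP is the value at B3LYP-D3(BJ)/def2-SVP less 2.8 kcal/mol, with a margin of 1.2 kcal/mol, as far as that span reaches from the median; it is the shift's spread that the margin measures: how near either level comes to the true value is another matter.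

Applied to this step, the rule turns -16.4 kcal/mol into -19.2 kcal/mol (less 2.8 kcal/mol); the value computed at ωB97M-V/def2-TZVP is -20.2 kcal/mol, a gap of 1.0 kcal/mol, inside the margin.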